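The first thought on seeing the structures would be a question: what passes from one molecule to the other? The drawn reaction gives the atoms to follow: `CC[S@:7](=O)c1cccc(F)c1.C[C:8](=[O:2])[O:9][OH:6]>>CC[S@:7](=O)(c1cccc(F)c1)=[O:6].C[C:8]([OH:2])=[O:9]`. As drawn, from left to right, this step is an oxidation of a sulfoxide to a sulfone by a peracid. Partner A is `CC[S@:7](=O)c1cccc(F)c1`, which bears S7, and partner B is `C[C:8](=[O:2])[O:9][OH:6]`, which bears H6, O2, O6, C8 and O9.

On the left, sulfur carries an ethyl group, a fluorinated aryl ring and one oxygen; on the right it carries two oxygens. In the second molecule, O6 bears H6 and is joined to O9, O9 is joined to C8, and O2 is the doubly bonded oxygen on C8. Reading across the arrow, S7-O6 forms and O6-O9 breaks, while O6-H6 breaks and H6-O2 forms. C8-O2 drops to a single bond and O9-C8 rises to a double bond.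

The forecaster reasoned that S7 would attack O6 as the nucleophile, and that O6-O9 would break as H6 moved to O2. It reasoned that a sulfur already bonded to oxygen would be a poor nucleophile. The forecaster judged that the fluorine on the ring would lower that nucleophilicity further. It argued that the gas phase would offer nothing to ease a polarized transition state, and that bringing two molecules together would cost free energy. The forecaster inferred a figure for the barrier from these points. The forecaster expected O6-O9 to stretch beyond its equilibrium length and to remain unsevered at the saddle point. It expected H6 to lag and to stay bound to O6. The forecaster concluded that a stretched O6-O9 and a scarcely moved proton would make the transition state central.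

What has to be known first is the balance of the whole step, and any energy needs its terms fixed: barriers are counted from the separated molecules; unless something else is named they are given in free energy (harmonic, 1 M), in the gas phase, at ωB97M-V/def2-TZVP//B3LYP-D3(BJ)/def2-SVP. Between the two sides the calculation has a reaction energy in free energy (harmonic, 1 M) between the separate, relaxed molecules of the two sides at ωB97M-V/def2-TZVP//B3LYP-D3(BJ)/def2-SVP in the gas phase that comes to -67.9 kcal/mol.

That balance leaves open how high the climb is. What does a surrounding medium do to the barrier? Going from the gas phase to the SMD (solvation model based on density) continuum model of toluene at B3LYP-D3(BJ)/def2-SVP, in electronic energy, raises the barrier, counted from the separated molecules, by 1.6 kcal/mol; going from the gas phase to the SMD (solvation model based on density) continuum model of acetonitrile at B3LYP-D3(BJ)/def2-SVP, in electronic energy, raises the barrier, counted from the separated molecules, by 2.7 kcal/mol. How much hangs on the method? With the saddle point and the minima on both sides kept as optimised at B3LYP-D3(BJ)/def2-SVP, the barrier in free energy (harmonic, 1 M) above the separated molecules in the gas phase comes to 14.5 kcal/mol at B3LYP-D3(BJ)/def2-SVP, 18.0 kcal/mol at B3LYP/6-31G(d), 29.1 kcal/mol at M06-2X/6-311+G(d,p), 30.2 kcal/mol at M06-2X/def2-TZVP and 26.8 kcal/mol at ωB97M-V/def2-TZVP. The blind forecast of 27.0 kcal/mol for the barrier in free energy (harmonic, 1 M) above the separated molecules at ωB97M-V/def2-TZVP//B3LYP-D3(BJ)/def2-SVP in the gas phase came out 0.2 kcal/mol too high, which counts as a hit.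

A barrier says nothing about the shape of the saddle point, so the distances come next. How far has the oxygen-oxygen bond gone? It starts from O6-O9 at 1.43 Å at the reactant end of the path and reaches O6-O9 at 1.81 Å at the transition state. The forecast of 1.90 Å for O6-O9 came out 0.09 Å too long, which counts as a hit.

And the bond that holds the proton? The optimised structures have O6-H6 at 0.99 Å at the reactant end of the path and then O6-H6 at 1.01 Å at the transition state. The forecast of 1.03 Å for O6-H6 came out 0.02 Å too long, which counts as a hit.

Two distances belong to bonds still forming, and each needs its end point for scale. The bond to sulfur has S7-O6 at 2.09 Å and ends with S7-O6 at 1.48 Å at the product end of the path. The proton's new contact has H6-O2 at 1.65 Å at the transition state on the way to H6-O2 at 1.00 Å at the product end of the path.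

Distances on different bonds are hard to compare, and a common measure is needed: the charges are IAO charges and the bond orders are of Wiberg's kind, in the IAO basis, at B3LYP-D3(BJ)/def2-SVP. Has charge moved between the molecules? Partner A has given up 0.41 e of charge at the transition state, and partner B has taken up 0.41 e of charge at the transition state. On sulfur the calculation has a charge of 1.05 e on S7 at the reactant end of the path and then a charge of 1.29 e on S7 at the transition state. The oxygen O9 shows a charge of -0.17 e on O9 at the reactant end of the path and then a charge of -0.33 e on O9 at the transition state.

What of the bonds themselves? The bond order of O6-H6 at the transition state, 0.71, is larger than that of O6-O9, 0.51, and the bond order of S7-O6 at the transition state, 0.36, is larger than that of H6-O2, 0.15. Around C8 the saddle point has a bond order of 1.29 for O9-C8 at the transition state and a bond order of 1.61 for C8-O2. Each bond also has to be set against its own full change. O6-O9 has made 48% of its change in bond order, and S7-O6 has made 32% of its change in bond order. H6-O2 has made 11% of its change in bond order, while O6-H6 has made 8% of its change in bond order. Is an intermediate met on the way? The path has a single stage. The four forming and breaking bonds have made 25% of their change in bond order on average at the transition state, with a synchronicity of 0.60 at the transition state.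

Where on the path, then, does the saddle point lie? The blind forecast that the transition state would be central does not hold: the saddle point is early.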